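`Fc1ccccc1[C:2]1=[C:10](Cl)[C:8](=[O:7])[C:1](=[O:3])[O:4]1>>[O+:3]#[C-:1].Fc1ccccc1[C:2](=[O:4])[C:10](Cl)=[C:8]=[O:7]`

`CC(C)[C:2]1=[C:10](Cl)[C:8](=[O:7])[C:1](=[O:3])[O:4]1>>CC(C)[C:2]([C:10](Cl)=[C:8]=[O:7])=[O:4].[C-:1]#[O+:3]`

The two reactions drawn here belong to one class: read from left to right, each is a loss of carbon monoxide from a furan-2,3-dione to an alpha-oxoketene.

The single change between the two structures is the group on C2: a 2-fluorophenyl ring in the 2-fluorophenyl member, an isopropyl group in the isopropyl member. In the 2-fluorophenyl member the fluorine stands on the ring carbon next to the one bonded to C2. In the isopropyl member C2 is bonded to the central carbon of the group, the one carrying both methyls.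

Each reactant is a five-membered ring with one oxygen in it. Going round: O4, C1, C8, C10, C2, back to O4. C1 carries O3 as a carbonyl, C8 carries O7 as a second carbonyl, C10 carries chlorine, and C10-C2 is the ring's double bond.

Two bonds break, the same two in both members: O4-C1 and C1-C8. No bond forms as drawn. The ring opens. O4-C2 rises to a double bond. C8-C10 rises to a double bond. C10-C2 drops to a single bond. C1-O3 rises to a triple bond.

Note for later, the position of the group: it sits on C2, an end of neither breaking bond. C2 is bonded to O4, an end of O4-C1, and C8 lies two bonds from C2 by way of C10.

Products: C1 and O3 make up carbon monoxide. The rest is an open chain, the alpha-oxoketene: C8 is double-bonded to O7 and to C10, C10 keeps its chlorine, and C2 is a ketone carbon holding O4 and the changed group.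

The geometries come from B3LYP-D3(BJ)/def2-SVP for both kinds of energy, the harmonic frequencies from the same level; the barriers are given at B3LYP-D3(BJ)/def2-SVP, in the gas phase, all of them; the zero of both barriers is the reactant at its lowest located minimum; a gap is called only where it is larger than 1.0 kcal/mol; to get the zero-point-corrected energy, the harmonic vibrations' zero-point energy is added to the electronic energy.

In electronic energy, the 2-fluorophenyl member has a barrier of 32.6 kcal/mol and the isopropyl member one of 30.7 kcal/mol; the isopropyl member's is the lower by 1.9 kcal/mol.

The 2-fluorophenyl member's barrier stands at 29.6 kcal/mol and the isopropyl member's at 27.9 kcal/mol in the zero-point-corrected energy; the isopropyl member's is the lower by 1.7 kcal/mol.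

With the change of the kind of energy the 2-fluorophenyl member's barrier moves by -3.0 kcal/mol and the isopropyl member's by -2.8 kcal/mol; the isopropyl member's barrier less the 2-fluorophenyl member's makes a gap of -1.9 kcal/mol before the change and of -1.7 kcal/mol after, a move of 0.2 kcal/mol.

Over 345 counted pairs, made of 238 reactions of this class, a barrier's move has a median size of 2.8 kcal/mol, a gap's move one of 0.1 kcal/mol, and eight of ten gaps move by no more than 0.2 kcal/mol; among the 196 pairs with a called gap in electronic energy the order is the same in the zero-point-corrected energy for 191, the other way round for none and too close to call for 5; this pair is one of those counted.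

Where a further pair of the class comes in, carry the gap over from electronic energy to the zero-point-corrected energy unchanged and allow 0.2 kcal/mol, which covers eight cases of ten; the barriers themselves move at least twice as far: 2.8 kcal/mol in the median against 0.1 kcal/mol; the 0.2 kcal/mol comes from the spread of the gaps' moves and says nothing of the error of the harmonic treatment.

This pair's own move of the gap, 0.2 kcal/mol, lies within the 0.2 kcal/mol that covers eight cases of ten; and the order stands: the lower barrier is the isopropyl member's in electronic energy and in the zero-point-corrected energy.

How often such an estimate holds was counted on some computed cases of the class; for further cases it may hold less often.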